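Question: for the reaction `[CH:9]#[N+:4][CH2-:5].C/[CH:2]=[N:1]/c1ccccc1>>C[C@H:2]1[CH:9]=[N:4][CH2:5][N:1]1c1ccccc1`, trace the path from the two reactants to the ring and state where the transition state lies and how high its barrier is.

Answer: two bonds have to be made, C9-C2 and C5-N1, and none of the bonds drawn is cut outright. C2-N1 drops to a single bond, and C9-N4 drops from a triple to a double bond. The nitrile ylide `[CH:9]#[N+:4][CH2-:5]` is a chain of three heavy atoms, C9, N4 and C5. C9 is the terminal carbon, with one hydrogen; N4 carries the formal plus and C5, a methylene end, the formal minus. The imine `C/[CH:2]=[N:1]/c1ccccc1` holds a double bond between C2 and N1, with a methyl group on C2 and a phenyl group on N1. The two ends of the chain are joined to this pair of atoms, C9 to C2 and C5 to N1, so a ring closes. The product `C[C@H:2]1[CH:9]=[N:4][CH2:5][N:1]1c1ccccc1` holds a five-membered ring. Going round it one meets N1, C2, C9, N4 and C5, and neither the formal plus nor the formal minus remains. C2 now carries four different groups, and it is a stereocentre as drawn.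

The step drawn here, read from left to right, is a 1,3-dipolar cycloaddition of a nitrile ylide to an imine.

To follow the step along its path, two conventions are needed. Energies are given in electronic energy at B3LYP-D3(BJ)/def2-SVP in the gas phase, unless something else is named, and a barrier is counted from the complex of the two partners. Bond orders are Wiberg bond orders in the IAO basis. The path runs in one stage.

The atom pairs to watch are C9 with C2 and C5 with N1. 26% into the stretch of the path in which the bonds change, the electronic energy at B3LYP-D3(BJ)/def2-SVP in the gas phase stands at 8.2 kcal/mol above the complex of the two partners; C9-C2 is 2.31 Å long (bond order 0.24), C5-N1 is 2.50 Å long (0.13).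

The next place to stop is the saddle point. Where does the transition state lie? The transition state comes at 34% of the stretch of the path in which the bonds change. How far have the bond changes come there? Judged by how far the bond changes have come at the transition state, 27% on average (under 40% early, over 60% late), the transition state is early; the per cent of the stretch says where it lies on the way, which is another measure. How high is the barrier at this point? The climb comes out as a barrier of 9.0 kcal/mol in electronic energy above the complex of the two partners at B3LYP-D3(BJ)/def2-SVP in the gas phase. Beside it stands a barrier of 10.4 kcal/mol in electronic energy above the complex of the two partners at ωB97M-V/def2-TZVP//B3LYP-D3(BJ)/def2-SVP in the gas phase.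

Toward the close of the stretch, the same four atoms, C9, C2, C5 and N1, are the ones to read. 97% into the stretch of the path in which the bonds change, the electronic energy at B3LYP-D3(BJ)/def2-SVP in the gas phase stands at 40.3 kcal/mol below the complex of the two partners; C9-C2 is 1.53 Å long (bond order 0.97), C5-N1 is 1.68 Å long (0.87). The point at 97% of that stretch is not the path's end: its energy stands 17.1 kcal/mol above the minimum at the product end of the path. The calculation gives a -57.4 kcal/mol reaction energy in electronic energy between the minima at the two ends of the path at B3LYP-D3(BJ)/def2-SVP in the gas phase.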